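A ring of five reacting atoms stands at the saddle point of this step, and the drawn reaction names them: `N#C[C:6]#[N+:2][O-:3].CN(c1ccc(C(F)(F)F)cc1)[C:7]#[N:4]>>CN(c1ccc(C(F)(F)F)cc1)[c:7]1[o:3][n:2][c:6](C#N)[n:4]1`. On the left side, `N#C[C:6]#[N+:2][O-:3]` carries the chain C6, N2, O3, with a triple bond between C6 and N2, a formal positive charge on N2, a formal negative charge on O3 and a cyano group on C6. Its partner `CN([C:7]#[N:4])c1ccc(C(F)(F)F)cc1` offers the triple bond between C7 and N4; C7 is attached to an amine nitrogen that bears a methyl group and a benzene ring with a trifluoromethyl group para to that nitrogen. Two bonds form: C6-N4 joins the carbon end of the chain to the nitrogen of the partner, and O3-C7 joins the oxygen end to the partner's carbon. The product `CN(c1ccc(C(F)(F)F)cc1)[c:7]1[n:4][c:6](C#N)[n:2][o:3]1` holds a five-membered ring in which O3 is bonded to N2 and C7, and N4 to C6 and C7. The cyano group stays on C6 and the amino group on C7. The step drawn here, read from left to right, is a 1,3-dipolar cycloaddition of a nitrile oxide to a cyano group.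

The saddle point and the minima on both sides were optimised at B3LYP-D3(BJ)/def2-SVP, and every other level below is a single point on those geometries. How high does the barrier stand at the geometry's own level? What number does each single point give for the same step, and what reaction energy comes with it? How far does each barrier lie from the one at the geometry's own level? Here the level is B3LYP-D3(BJ)/def2-SVP in the gas phase, energies are told in electronic energy and a barrier is measured from the separated molecules, save where something else is named.

For the geometry's own level, the step has a barrier of 11.5 kcal/mol in electronic energy above the separated molecules at B3LYP-D3(BJ)/def2-SVP in the gas phase. A single point with a different basis set returns a barrier of 10.1 kcal/mol in electronic energy above the separated molecules at B3LYP-D3(BJ)/6-31G(d)//B3LYP-D3(BJ)/def2-SVP in the gas phase. Another basis set yields a barrier of 13.7 kcal/mol in electronic energy above the separated molecules at B3LYP-D3(BJ)/def2-TZVP//B3LYP-D3(BJ)/def2-SVP in the gas phase. A change of functional, keeping the basis set of the geometry's own level, yields a barrier of 14.7 kcal/mol in electronic energy above the separated molecules at ωB97X-D/def2-SVP//B3LYP-D3(BJ)/def2-SVP in the gas phase. A further basis set with that second functional brings a barrier of 15.8 kcal/mol in electronic energy above the separated molecules at ωB97X-D/6-311+G(d,p)//B3LYP-D3(BJ)/def2-SVP in the gas phase. The last single point returns a barrier of 17.2 kcal/mol in electronic energy above the separated molecules at ωB97X-D/def2-TZVP//B3LYP-D3(BJ)/def2-SVP in the gas phase.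

Now the reaction energies, in the same order of levels. The closure of the ring comes with a reaction energy of -56.3 kcal/mol in electronic energy between the separate, relaxed molecules of the two sides at B3LYP-D3(BJ)/def2-SVP in the gas phase. The next single point returns a reaction energy of -59.3 kcal/mol in electronic energy between the separate, relaxed molecules of the two sides at B3LYP-D3(BJ)/6-31G(d)//B3LYP-D3(BJ)/def2-SVP in the gas phase, and the one after it a reaction energy of -51.2 kcal/mol in electronic energy between the separate, relaxed molecules of the two sides at B3LYP-D3(BJ)/def2-TZVP//B3LYP-D3(BJ)/def2-SVP in the gas phase. With the change of functional the calculation has a reaction energy of -64.7 kcal/mol in electronic energy between the separate, relaxed molecules of the two sides at ωB97X-D/def2-SVP//B3LYP-D3(BJ)/def2-SVP in the gas phase. Next comes a reaction energy of -60.1 kcal/mol in electronic energy between the separate, relaxed molecules of the two sides at ωB97X-D/6-311+G(d,p)//B3LYP-D3(BJ)/def2-SVP in the gas phase. The last entry is a reaction energy of -59.7 kcal/mol in electronic energy between the separate, relaxed molecules of the two sides at ωB97X-D/def2-TZVP//B3LYP-D3(BJ)/def2-SVP in the gas phase.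

Each barrier can now be set beside the one at the geometry's own level, again in the same order. Set against B3LYP-D3(BJ)/def2-SVP, B3LYP-D3(BJ)/6-31G(d)//B3LYP-D3(BJ)/def2-SVP lowers the barrier, counted from the separated molecules, by 1.4 kcal/mol; both barriers are in electronic energy in the gas phase. For the next basis set, set against B3LYP-D3(BJ)/def2-SVP, B3LYP-D3(BJ)/def2-TZVP//B3LYP-D3(BJ)/def2-SVP raises the barrier, counted from the separated molecules, by 2.2 kcal/mol; both barriers are in electronic energy in the gas phase. Turning to the second functional, set against B3LYP-D3(BJ)/def2-SVP, ωB97X-D/def2-SVP//B3LYP-D3(BJ)/def2-SVP raises the barrier, counted from the separated molecules, by 3.2 kcal/mol; both barriers are in electronic energy in the gas phase. Next, set against B3LYP-D3(BJ)/def2-SVP, ωB97X-D/6-311+G(d,p)//B3LYP-D3(BJ)/def2-SVP raises the barrier, counted from the separated molecules, by 4.3 kcal/mol; both barriers are in electronic energy in the gas phase. Last of all, set against B3LYP-D3(BJ)/def2-SVP, ωB97X-D/def2-TZVP//B3LYP-D3(BJ)/def2-SVP raises the barrier, counted from the separated molecules, by 5.7 kcal/mol; both barriers are in electronic energy in the gas phase.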